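`[CH:3]#[N+:8][CH2-:4].COC[C:9]#[CH:2]>>COC[C:9]1=[CH:2][CH:3]=[N:8][CH2:4]1`

`[CH:3]#[N+:8][CH2-:4].C[Si](C)(C)[C:9]#[CH:2]>>C[Si](C)(C)[C:9]1=[CH:2][CH:3]=[N:8][CH2:4]1`

Read from left to right, both reactions drawn here are of one class: each is a 1,3-dipolar cycloaddition of a nitrile ylide to an alkyne.

The single change between the two structures is the group on C9: the methoxymethyl member carries a methoxymethyl group there, joined through its methylene carbon, and the trimethylsilyl member carries a trimethylsilyl group, joined through silicon. One molecule, the same in both members, is the nitrile ylide, in which the hydrogen-bearing C3 is triple-bonded to the cationic N8 and the anionic methylene end C4 is bonded to N8. The other molecule is a terminal alkyne, with hydrogen on C2 and the varied group on C9. Two bonds form: C3-C2 and C4-C9. No bond breaks as drawn; C2-C9 is drawn as a double bond in the product, and the carbon-nitrogen triple bond of the ylide as a carbon-nitrogen double bond. The varied group thus sits on an atom that gains a bond. Each product is a neutral five-membered ring with one nitrogen atom.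

For either member a barrier is the height above the separated molecules; every barrier below is an electronic energy in the gas phase; no structure is optimised anew for either level: the geometries are those of B3LYP-D3(BJ)/def2-SVP; two barriers that lie 1.0 kcal/mol or less apart count as too close to call. The methoxymethyl member's barrier stands at 10.4 kcal/mol and the trimethylsilyl member's at 10.7 kcal/mol at B3LYP/def2-SVP, a gap of 0.3 kcal/mol: too close to call. At B3LYP-D3(BJ)/def2-SVP the barrier is 5.4 kcal/mol for the methoxymethyl member and 4.3 kcal/mol for the trimethylsilyl member; between the two lies a gap of 1.1 kcal/mol, the trimethylsilyl member being the lower. Between B3LYP/def2-SVP and B3LYP-D3(BJ)/def2-SVP the two barriers move by -5.0 kcal/mol (the methoxymethyl member) and -6.4 kcal/mol (the trimethylsilyl member); the gap, the trimethylsilyl member's barrier less the methoxymethyl member's, goes from +0.3 kcal/mol to -1.1 kcal/mol: a move of 1.4 kcal/mol. Over 242 counted pairs, made of 245 reactions of this class, the median size of a barrier's move is 5.9 kcal/mol, that of a gap's move 0.7 kcal/mol; 2.1 kcal/mol or less is the move of eight gaps in ten; taken over the 137 pairs whose gap is called at B3LYP/def2-SVP: the same order at B3LYP-D3(BJ)/def2-SVP in 104, the other order in 15, too close to call in 18; the class's count takes in this pair too. When a further pair of the class is taken up, carry the gap over from B3LYP/def2-SVP to B3LYP-D3(BJ)/def2-SVP unchanged and allow 2.1 kcal/mol, which covers eight cases of ten; the barriers themselves move at least twice as far: 5.9 kcal/mol in the median against 0.7 kcal/mol; none of these numbers says how accurate either level is. The gap of this pair moves by 1.4 kcal/mol, which lies within the 2.1 kcal/mol that covers eight cases of ten; too close to call at B3LYP/def2-SVP, the pair's order is called at B3LYP-D3(BJ)/def2-SVP: the trimethylsilyl member has the lower barrier.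

How often such an estimate holds was counted on some computed cases of the class; for further cases it may hold less often.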